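Notes to self on the shift in `[H]/[N:9]=[C:5](O)\[CH:7]=C(/N)O>>[H]/[O+]=[C-:5]\[NH:9]/[CH:7]=C(\N)O`. Start with what is drawn. In the reactant `[H]/[N:9]=[C:5](O)\[CH:7]=C(/N)O`, C5 carries a hydroxyl group, a double bond to N9 and a single bond to C7. N9 has one hydrogen. C7 is a vinyl carbon with one hydrogen, double-bonded to a carbon that bears an amino group and a hydroxyl group. In the product `[H]/[O+]=[C-:5]\[NH:9]/[CH:7]=C(\N)O`, C7 sits on N9, and C5 keeps just two neighbours, its oxygen and N9, drawn with a minus on carbon and a plus on oxygen. The bookkeeping is short: C7-N9 forms and C5-C7 breaks. The reacting atoms C5, C7 and N9 make a ring of three atoms at the transition state.

What would one say from the structures alone? The forecaster reasoned that C7 walks across from C5 to N9 with nothing leaving. It reasoned that C5 ends up as a divalent carbon supported by donation from oxygen and nitrogen, and it thought that such a centre should still be costly to make. The forecaster argued that the amino and hydroxyl groups on the distal carbon would help the vinyl unit to bridge, but it thought that this help could not pay for the divalent carbon. The forecaster concluded that the barrier should be very high. For a bridging shift it expected the new bond to grow while the old one stretches, so the two bonds would change together. The forecaster judged that a product lying high above the reactant should make the transition state late. It pictured a single continuous motion, so the path was expected to run in one stage.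

Now the computed path, from the reactant end. Two conventions to fix beforehand: unless something else is named, an energy here is an electronic energy at B3LYP-D3(BJ)/def2-SVP in the gas phase, and a barrier is counted from the minimum at the reactant end of the path. Also, the bond orders are of Wiberg's kind, in the IAO basis.

Where do C7 and N9 stand when the bond changes start, and what has been paid by then? The calculation finds that at 1% of the stretch of the path in which the bonds change the electronic energy at B3LYP-D3(BJ)/def2-SVP in the gas phase is 53.8 kcal/mol above the minimum at the reactant end of the path, with C7-N9 at 2.11 Å (bond order 0.06), C5-C7 at 1.51 Å (0.98).

The top of the path comes next. The climb comes out as a barrier in electronic energy above the minimum at the reactant end of the path at B3LYP-D3(BJ)/def2-SVP in the gas phase that comes to 89.5 kcal/mol. A single-point check on the same geometries yields a barrier in electronic energy above the minimum at the reactant end of the path at ωB97M-V/def2-TZVP//B3LYP-D3(BJ)/def2-SVP in the gas phase that comes to 89.0 kcal/mol. On the height: the blind forecast of 68.0 kcal/mol for the barrier in electronic energy above the minimum at the reactant end of the path at B3LYP-D3(BJ)/def2-SVP in the gas phase was 21.5 kcal/mol too low.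

Where along the stretch is the saddle point? In the calculation, the transition state comes at 33% of the stretch of the path in which the bonds change. The blind forecast that the transition state would be late does not hold: judged by how far the bond changes have come, the transition state is central.

The next thing to look at is each of the two bonds on its own. For the new bond, C7-N9 is half changed at 32% of the stretch of the path in which the bonds change. For the old bond, C5-C7 is half changed at 58% of that stretch. At the saddle point itself, C7-N9 is further along than C5-C7 at the transition state. Turning to the sequence: the blind forecast that the two bonds would change together along the path does not hold: along the path C5-C7 lags behind C7-N9.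

Past the top, look at what remains between C5 and C7 and at how the link from C7 to N9 stands. On the product side, at 76% of the stretch of the path in which the bonds change the electronic energy at B3LYP-D3(BJ)/def2-SVP in the gas phase is 73.9 kcal/mol above the minimum at the reactant end of the path, with C7-N9 at 1.47 Å (bond order 0.93), C5-C7 at 1.93 Å (0.32).

Last question: does the path show one event or several? As for its shape, the blind forecast that the path would run in one stage holds: along the path the bonds change in one stage.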